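The diene `[CH2:5]=[CH:2][C:7](=[CH2:4])C` carries a methyl group on C7, next to the methylene end C4; its other methylene end is C5, joined to C2. In `C/[CH:8]=[CH:1]/[N+](=O)[O-]` the nitro group sits on C1 and a methyl group on C8. C5-C8 forms and C4-C1 forms, so a six-membered ring closes, giving `C[C:7]1=[CH:2][CH2:5][C@H:8](C)[C@@H:1]([N+](=O)[O-])[CH2:4]1`. C2-C7 rises to a double bond, while C5-C2, C7-C4 and C8-C1 drop to single bonds. The path treated is the endo one.

How high should the climb be? The forecaster reasoned that the methyl group on C7 pushes electron density toward C4. It reasoned, mistakenly, that the nitro group makes C1 the electrophilic end (that end is in fact C8), and argued from this premise that pairing C4 with C1 should bring the barrier below that of an unactivated pair. The methyl group on C8 was expected to push the barrier back up somewhat. For the reaction energy, the forecaster argued that trading two pi bonds for two sigma bonds should release much energy, and that the substituents on the new ring should take a small part of it back.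

A convention comes before any energy: unless something else is named, an energy here is an electronic energy at ωB97M-V/def2-TZVP on geometries from B3LYP-D3(BJ)/def2-SVP in the gas phase, and a barrier is counted from the separated molecules. For this saddle point the calculation gives a barrier in electronic energy above the separated molecules at ωB97M-V/def2-TZVP//B3LYP-D3(BJ)/def2-SVP in the gas phase that comes to 17.7 kcal/mol. On the height of the climb: the blind forecast of 19.0 kcal/mol for the barrier in electronic energy above the separated molecules at ωB97M-V/def2-TZVP//B3LYP-D3(BJ)/def2-SVP in the gas phase was 1.3 kcal/mol too high, which counts as a hit. Product and starting molecules are separated by a -49.7 kcal/mol reaction energy in electronic energy between the separate, relaxed molecules of the two sides at ωB97M-V/def2-TZVP//B3LYP-D3(BJ)/def2-SVP in the gas phase. The blind forecast of -38.0 kcal/mol for the reaction energy in electronic energy between the separate, relaxed molecules of the two sides at ωB97M-V/def2-TZVP//B3LYP-D3(BJ)/def2-SVP in the gas phase was 11.7 kcal/mol too high.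

What becomes of the same saddle point in other kinds of energy? As to zero-point energy, going from electronic energy to electronic energy with zero-point energy at B3LYP-D3(BJ)/def2-SVP in the gas phase raises the barrier, counted from the separated molecules, by 1.8 kcal/mol. With thermal terms, going from electronic energy to enthalpy at B3LYP-D3(BJ)/def2-SVP in the gas phase moves the barrier, counted from the separated molecules, by 0.9 kcal/mol, which counts as about the same. The free energy with harmonic modes appears as a barrier in free energy (harmonic, 1 atm) above the separated molecules at ωB97M-V/def2-TZVP//B3LYP-D3(BJ)/def2-SVP in the gas phase that comes to 32.8 kcal/mol. Treating the low modes separately leads to a barrier in free energy (low modes after Grimme, 1 atm) above the separated molecules at ωB97M-V/def2-TZVP//B3LYP-D3(BJ)/def2-SVP in the gas phase that comes to 33.3 kcal/mol.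

Which standard state is meant? For dissolved species a free energy is by convention referred to a concentration of one mole per litre, whereas a gas is referred to a pressure of one atmosphere. At that concentration the computed value is a barrier in free energy (low modes after Grimme, 1 M) above the separated molecules at ωB97M-V/def2-TZVP//B3LYP-D3(BJ)/def2-SVP in the gas phase that comes to 31.4 kcal/mol.

From where is the count taken? The two partners form a complex on the way to the saddle point, and from it the calculation finds a barrier in electronic energy above the complex of the two partners at ωB97M-V/def2-TZVP//B3LYP-D3(BJ)/def2-SVP in the gas phase that comes to 20.2 kcal/mol. In free energy from that same starting point there is a barrier in free energy (low modes after Grimme, 1 atm) above the complex of the two partners at ωB97M-V/def2-TZVP//B3LYP-D3(BJ)/def2-SVP in the gas phase that comes to 23.3 kcal/mol. On the geometry level itself, counted from the complex of the two partners the barrier in electronic energy at B3LYP-D3(BJ)/def2-SVP in the gas phase is 4.8 kcal/mol higher than counted from the separated molecules. The depth of the complex is no sharp number here: in a double-zeta basis close partners borrow each other's basis functions, and that lowers both the complex and the transition state by a few kcal/mol against the separated molecules.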